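I look at the drawing: `n1(CCCSc2c(OC[CH:2]=[CH2:4])[c:7]c3c(n(C)c4cc(c5c(c34)C(NC5=O)=O)-c3c(Cl)cccc3)c2)cccc1>>C1(=O)NC(c2c3c4[c:7]5c(c(SCCCn6cccc6)cc4n(c3cc(-c3c(cccc3)Cl)c12)C)OC[CH:2][CH2:4]5)=O`. C7 is a carbon of a benzene ring, and it carries the unpaired electron. It bears no substituent in the reactant. Its neighbour in that ring bears an oxygen. That oxygen holds a methylene group, and the methylene group holds C2. C2 is double-bonded to C4, and C4 is the terminal methylene of the chain. The next ring carbon beyond the oxygen-bearing one carries a sulfur chain that finishes in a pyrrole ring.

The reaction is a six-membered ring closure by an aryl radical onto an allyl group.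

Now the bonds. I need one new bond: C4-C7 forms. As drawn, the only other change I see in the bonding is that C4-C2 turns into a single bond. In the product the unpaired electron is drawn on C2, inside the new ring. These two bonds are my questions. How far apart are C4 and C7 at the saddle? How long is the bond between C4 and C2 there?

The transition state has C4-C7 measuring 2.27 Å at the saddle point and a C4-C2 distance of 1.35 Å at the transition state. For comparison I take a C4-C2 distance of 1.32 Å at the reactant end. The other picture gives C4-C7 measuring 1.51 Å at the path's product end and a C4-C2 distance of 1.49 Å at the product end.

Now the energies: counting starts at the reactant-side minimum, with gas-phase free energy (298 K, 1 atm, low modes treated after Grimme). The source of both geometries and energies is OrbMol v2, which is a neural network potential. How high is the climb? I get a 7.7 kcal/mol barrier. And where does the step finish? The calculation puts it at a reaction energy of -30.4 kcal/mol between the two end minima. The path started from one initial conformer. The potential approximates ωB97M-V with def2-TZVPD.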